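Start at the reactant end of the path, with the two molecules exactly as a chemist draws them for the group meeting: `C/[N+:4]([O-:1])=[CH:9]/c1ccc(Cl)cc1.C[C:7]#[C:5]C=O>>C[N:4]1[O:1][C:7](C)=[C:5](C=O)[C@@H:9]1c1ccc(Cl)cc1`.

As drawn, from left to right, this step is a 1,3-dipolar cycloaddition of a nitrone to an alkyne.

Read the left side atom by atom. In the nitrone, N4 carries the positive charge and a methyl group, O1 carries the negative charge, and a double bond joins N4 to C9. C9 holds one hydrogen and the para-chlorophenyl ring. In the alkyne, a triple bond joins C5 and C7. C7 carries a methyl group and C5 carries the aldehyde group.

Now read the right side. The drawn product contains a ring of five atoms, running N4, O1, C7, C5, C9 and back to N4. Two new bonds must form, C9-C5 and O1-C7. C9-N4 drops to a single bond and C5-C7 drops to a double bond. Every group stays on the atom that held it, and every atom of both reactants appears in the product, with nothing lost as a by-product.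

That is as far as the drawing goes. For heights and distances we need the calculation. The setting, unless another is named: electronic energy, B3LYP-D3(BJ)/def2-SVP, the gas phase, with a barrier measured from the complex of the two partners. The bond orders are of Wiberg's kind, in the IAO basis.

Take the two pairs of atoms that have to join, C9 with C5 and O1 with C7. In the calculation, the point at 3% of the stretch of the path in which the bonds change has an electronic energy at B3LYP-D3(BJ)/def2-SVP in the gas phase of 9.5 kcal/mol above the complex of the two partners, with 2.76 Å for C9-C5 (bond order 0.04), 2.38 Å for O1-C7 (0.09).

Where does the transition state for closing C9-C5 and O1-C7 lie? The transition state comes at 36% of the stretch of the path in which the bonds change.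

How high is the barrier to forming C9-C5 and O1-C7? The climb comes out as a 19.4 kcal/mol barrier at B3LYP-D3(BJ)/def2-SVP in the gas phase, in electronic energy, above the complex of the two partners. Alongside it stands a 19.2 kcal/mol barrier at ωB97M-V/def2-TZVP//B3LYP-D3(BJ)/def2-SVP in the gas phase, in electronic energy, above the complex of the two partners.

Is the transition state for C9-C5 and O1-C7 early or late? Early or late is judged here by the bond orders: on average the two forming bonds have come 33% of their way at the transition state (early under 40%, late over 60%), which makes it early; the place on the way, in per cent of the stretch, is a second measure.

For anyone planning around an intermediate on the way from C9 and O1 to the ring, the path runs in one stage.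

Look again at C9-C5 and O1-C7, the two bonds that close the ring. The point at 50% of the stretch of the path in which the bonds change has an electronic energy at B3LYP-D3(BJ)/def2-SVP in the gas phase of 14.4 kcal/mol above the complex of the two partners, with 2.13 Å for C9-C5 (bond order 0.47), 1.66 Å for O1-C7 (0.70).

The point at 50% of that stretch is not the path's end: its energy stands 54.9 kcal/mol above the minimum at the product end of the path. The step as drawn carries a -40.5 kcal/mol reaction energy at B3LYP-D3(BJ)/def2-SVP in the gas phase, in electronic energy, between the minima at the two ends of the path.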